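`COC(=O)[N-:1]/[N+:7](C)=[N:6]/C.C/[CH:3]=[CH:8]\C>>COC(=O)[N:1]1[N:7](C)[N:6](C)[C@H:3](C)[C@@H:8]1C`

`C/[N:6]=[N+:7](\C)[N-:1]C.C/[CH:3]=[CH:8]\C>>C[N:6]1[N:7](C)[N:1](C)[C@H:8](C)[C@@H:3]1C`

The two reactions drawn here belong to one class: read from left to right, each is a 1,3-dipolar cycloaddition of an azimine to an alkene.

Same in both, the methoxycarbonyl member and the methyl member: the alkene and the nitrogen chain of the azimine. The alkene is a four-carbon molecule, with C3 and C8 joined by the double bond, one methyl on each, drawn cis. The azimine is an open chain of three nitrogens: N6 double-bonded to N7, N7 single-bonded to N1, with a formal plus on N7 and a formal minus on N1. N6 and N7 each carry a methyl group. Two bonds form: N6-C3 at one end of the chain and N1-C8 at the other. C3-C8 drops to a single bond, and N6-N7 drops to a single bond. The drawn products carry no formal charges. One group changes, and it sits on N1, a reacting atom that takes on a new bond: a methoxycarbonyl group in the methoxycarbonyl member, a methyl group in the methyl member. In the methoxycarbonyl member, N1 is bonded to a carbonyl carbon, which also carries a methoxy group. Each product is a saturated ring of five atoms, N1, N7, N6, C3 and C8, with methyl groups on N7, N6, C3 and C8 and the varied group still on N1.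

All barriers here come from one level, B3LYP-D3(BJ)/def2-SVP, in the gas phase; each structure is optimised at B3LYP-D3(BJ)/def2-SVP, and the harmonic frequencies are computed on it at the same level; the two barriers have the same kind of zero: the separated molecules; a gap is called only where it is larger than 1.0 kcal/mol; zero-point-corrected means that the zero-point energy of the harmonic vibrations is added to the electronic energy.

For the methoxycarbonyl member the barrier in electronic energy is 6.3 kcal/mol, for the methyl member it is 23.6 kcal/mol; the gap is 17.3 kcal/mol, and the lower barrier is the methoxycarbonyl member's.

In the zero-point-corrected energy one finds a barrier of 7.8 kcal/mol for the methoxycarbonyl member and of 24.8 kcal/mol for the methyl member: the methoxycarbonyl member has the lower barrier, by 17.0 kcal/mol.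

The change from electronic energy to the zero-point-corrected energy moves the methoxycarbonyl member's barrier by +1.5 kcal/mol and the methyl member's by +1.2 kcal/mol; taken as the methyl member's barrier less the methoxycarbonyl member's, the gap is +17.3 kcal/mol in electronic energy and +17.0 kcal/mol in the zero-point-corrected energy, a move of 0.3 kcal/mol.

Among 189 counted pairs that 162 reactions of the class form, the median size of a barrier's move is 1.7 kcal/mol, that of a gap's move 0.2 kcal/mol; 0.4 kcal/mol or less is the move of eight gaps in ten; of the 117 pairs whose gap is called in electronic energy, the order in the zero-point-corrected energy is the same in 112, the reverse in none and too close to call in 5; this pair is one of those counted.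

When a further pair of the class is taken up, carry the gap over from electronic energy to the zero-point-corrected energy unchanged and allow 0.4 kcal/mol, which covers eight cases of ten; a single barrier is another matter: its median move, 1.7 kcal/mol, is at least twice the gap's, 0.2 kcal/mol; what is counted is what the change of the kind of energy does to a pair's gap, not the error of the harmonic treatment.

Worked on this pair: a move of 0.3 kcal/mol, within the allowance of 0.4 kcal/mol; the methoxycarbonyl member has the lower barrier in electronic energy and in the zero-point-corrected energy alike: the order holds.

How often such an estimate holds was counted on some computed cases of the class; for further cases it may hold less often.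

The members are compared by their endo transition states, and the exo ones are left out.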